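`CC(C)[C@@H:6]([CH:7]=[CH2:2])[O:1][C:3](C)=[CH2:8]`

Two bonds carry this step: C8-C2 forms and O1-C6 breaks. The starting material `CC(C)[C@@H:6]([CH:7]=[CH2:2])[O:1][C:3](C)=[CH2:8]` has an oxygen, O1, holding two three-atom arms. One arm is O1, C3 and the methylene end C8; the other is C6, C7 and the methylene end C2. C6 also bears the isopropyl group, and C3 bears a methyl group. When the two methylene ends join and O1 lets go of C6, the double bonds have to move along. C3-O1 rises to a double bond, while C8-C3 drops to a single bond. C6-C7 rises to a double bond, while C7-C2 drops to a single bond. What comes out is the open-chain ketone `CC(C)/[CH:6]=[CH:7]/[CH2:2][CH2:8][C:3](C)=[O:1]`, with the alkene now next to the isopropyl group.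

At the saddle point the reacting atoms O1, C3, C8, C2, C7 and C6 form a ring of six atoms, and its shape is a boat. The structures of this saddle point and of the minima on both sides were optimised at B3LYP-D3(BJ)/def2-SVP; every other level was then applied as a single point on those structures.

A barrier quoted in a paper always belongs to some level. How far does the number for this one saddle point differ among the four levels tried? And what does each level make of the energy released on going to the ketone?

A word on conventions: what follows is electronic energy at B3LYP-D3(BJ)/def2-SVP in the gas phase wherever nothing else is named, with each barrier counted from the reactant at its lowest located minimum.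

The shifts come before the absolute values, taking the levels one by one. To begin, set against B3LYP-D3(BJ)/def2-SVP, M06-2X/6-31G(d)//B3LYP-D3(BJ)/def2-SVP raises the barrier, counted from the reactant at its lowest located minimum, by 7.7 kcal/mol, both in electronic energy in the gas phase. Next, set against B3LYP-D3(BJ)/def2-SVP, PBE0-D3(BJ)/def2-SVP//B3LYP-D3(BJ)/def2-SVP raises the barrier, counted from the reactant at its lowest located minimum, by 3.3 kcal/mol, both in electronic energy in the gas phase. Finally, set against B3LYP-D3(BJ)/def2-SVP, ωB97X-D/6-311+G(d,p)//B3LYP-D3(BJ)/def2-SVP raises the barrier, counted from the reactant at its lowest located minimum, by 5.2 kcal/mol, both in electronic energy in the gas phase.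

Now the barriers themselves, in the same sequence of levels: keeping the structures of the saddle point and of the minima on both sides as B3LYP-D3(BJ)/def2-SVP gave them, the barrier in electronic energy above the reactant at its lowest located minimum in the gas phase is 27.7 kcal/mol at B3LYP-D3(BJ)/def2-SVP, 35.5 kcal/mol at M06-2X/6-31G(d), 31.1 kcal/mol at PBE0-D3(BJ)/def2-SVP and 32.9 kcal/mol at ωB97X-D/6-311+G(d,p).

The reaction energies come next. The geometry's own level returns a -19.2 kcal/mol reaction energy in electronic energy between the separate, relaxed molecules of the two sides at B3LYP-D3(BJ)/def2-SVP in the gas phase. The single point that comes next yields a -18.1 kcal/mol reaction energy in electronic energy between the separate, relaxed molecules of the two sides at M06-2X/6-31G(d)//B3LYP-D3(BJ)/def2-SVP in the gas phase. After that the calculation has a -20.7 kcal/mol reaction energy in electronic energy between the separate, relaxed molecules of the two sides at PBE0-D3(BJ)/def2-SVP//B3LYP-D3(BJ)/def2-SVP in the gas phase. The remaining single point comes out as a -21.7 kcal/mol reaction energy in electronic energy between the separate, relaxed molecules of the two sides at ωB97X-D/6-311+G(d,p)//B3LYP-D3(BJ)/def2-SVP in the gas phase.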